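How do I read this step from its drawing, and what margin do I keep on a further step of its class?

Start with the groups at the reacting atoms. In the ketene `C[C:1](C)=[C:6]=O`, two methyl groups stand on C1, and its neighbour C6 carries the oxygen. In the alkyne `C[Si](C)(C)[C:7]#[CH:3]`, a trimethylsilyl group stands on C7, and C3, at the other end of the triple bond, carries a hydrogen. The product is `C[Si](C)(C)[C:7]1=[CH:3][C:1](C)(C)[C:6]1=O`.

As drawn, from left to right, this step is a [2+2] cycloaddition of a ketene with an alkyne to a cyclobutenone.

Now take the bonds one at a time. C1-C3 forms, joining the ketene carbon that bears the two methyl groups to the alkyne carbon that bears the hydrogen. C6-C7 forms, joining the carbonyl carbon to the alkyne carbon that bears the silicon group. The ring runs through C1, C3, C7 and C6, four carbons in all. No bond is gone altogether. C1-C6, drawn double in the ketene, drops to a single bond in the ring. C7-C3, drawn triple in the alkyne, is drawn double in the product. On the product side the carbonyl carbon has the silicon-bearing carbon as one ring neighbour and the dimethyl carbon as the other, and the hydrogen stands on the ring carbon opposite it.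

By reaction energy is meant the difference between the separate, relaxed molecules of the two sides; both levels are run on one set of geometries, from B3LYP-D3(BJ)/def2-SVP; the comparison is of electronic energies in the gas phase. This step's reaction energy is -39.8 kcal/mol at B3LYP-D3(BJ)/def2-SVP and -32.0 kcal/mol at B3LYP-D3(BJ)/def2-TZVP: the reaction energy shifts by +7.8 kcal/mol. Among the 76 steps counted for this class, the same change of level shifts the reaction energy by +7.1 kcal/mol in the median, by +5.9 kcal/mol to +8.0 kcal/mol in eight of ten; this step, one of those counted, lies inside that span. With a further step of this class in hand, the class's rule gives that step's reaction energy at B3LYP-D3(BJ)/def2-TZVP as the one at B3LYP-D3(BJ)/def2-SVP plus 7.1 kcal/mol, give or take 1.2 kcal/mol (how far that span reaches from its median); what the margin covers is the shift's spread among the counted steps, not the error of either level. Worked on this step, -39.8 kcal/mol plus 7.1 kcal/mol makes -32.7 kcal/mol; at B3LYP-D3(BJ)/def2-TZVP the calculation gives -32.0 kcal/mol; the two values lie 0.7 kcal/mol apart, inside the margin.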